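`N#C[C:9]1=[C:8](C#N)[C@H:3]2[CH2:2][CH2:7][C@@H:5]1[CH:10]=[C:6]2c1ccccc1F`

Each bridgehead carbon, C3 and C5, carries one hydrogen and lies next to a carbon with a cyano group: C3 is bonded to C8, and C5 to C9, with C8 and C9 joined by a double bond. C3 is also bonded to C6, which bears the fluorophenyl group, while C5 is bonded to C10, which bears only hydrogen. The third bridge is the saturated pair C2 and C7. The step as drawn is `N#C[C:9]1=[C:8](C#N)[C@H:3]2[CH2:2][CH2:7][C@@H:5]1[CH:10]=[C:6]2c1ccccc1F>>N#C[c:9]1[c:8](C#N)[cH:3][c:6](-c2ccccc2F)[cH:10][cH:5]1.[CH2:2]=[CH2:7]`. C3-C2 and C5-C7 break, the saturated bridge leaves as `C=C`, and the six remaining ring carbons make up the benzene ring of `N#Cc1ccc(-c2ccccc2F)cc1C#N`. The step drawn here, read from left to right, is a retro-Diels-Alder loss of an alkene from a bicyclooctadiene to an arene.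

The forecaster reasoned that the cyano groups and the fluorophenyl group should stabilize the developing ring. It expected them to reduce the barrier from what a bare cage would need. The forecaster judged that the new benzene ring should outweigh the cost of breaking two sigma bonds, so that the reaction energy would come out below zero.

Unless something else is named, an energy here is an electronic energy at ωB97M-V/def2-TZVP on geometries from B3LYP-D3(BJ)/def2-SVP in the gas phase, and a barrier is counted from the reactant at its lowest located minimum. The calculation places the saddle point behind a barrier in electronic energy above the reactant at its lowest located minimum at ωB97M-V/def2-TZVP//B3LYP-D3(BJ)/def2-SVP in the gas phase that comes to 37.3 kcal/mol. The blind forecast of 32.0 kcal/mol for the barrier in electronic energy above the reactant at its lowest located minimum at ωB97M-V/def2-TZVP//B3LYP-D3(BJ)/def2-SVP in the gas phase lies 5.3 kcal/mol under the calculated value.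

That figure is one of several for this saddle point. Zero-point energy brings a barrier in electronic energy with zero-point energy above the reactant at its lowest located minimum at ωB97M-V/def2-TZVP//B3LYP-D3(BJ)/def2-SVP in the gas phase that comes to 34.3 kcal/mol. The enthalpy of activation is the heat content of the saddle point minus that of the reactant, with zero-point and thermal energy counted in on both sides. For this quantity the calculation has a barrier in enthalpy above the reactant at its lowest located minimum at ωB97M-V/def2-TZVP//B3LYP-D3(BJ)/def2-SVP in the gas phase that comes to 34.7 kcal/mol. The next kind of energy appears as a barrier in free energy (harmonic, 1 atm) above the reactant at its lowest located minimum at ωB97M-V/def2-TZVP//B3LYP-D3(BJ)/def2-SVP in the gas phase that comes to 33.8 kcal/mol. Going from electronic energy to free energy (harmonic, 1 atm) at B3LYP-D3(BJ)/def2-SVP in the gas phase lowers the barrier, counted from the reactant at its lowest located minimum, by 3.5 kcal/mol. The treatment of the low modes enters with a barrier in free energy (low modes after Grimme, 1 atm) above the reactant at its lowest located minimum at ωB97M-V/def2-TZVP//B3LYP-D3(BJ)/def2-SVP in the gas phase that comes to 33.9 kcal/mol. The standard state enters with a barrier in free energy (harmonic, 1 M) above the reactant at its lowest located minimum at ωB97M-V/def2-TZVP//B3LYP-D3(BJ)/def2-SVP in the gas phase that comes to 33.8 kcal/mol and a barrier in free energy (low modes after Grimme, 1 M) above the reactant at its lowest located minimum at ωB97M-V/def2-TZVP//B3LYP-D3(BJ)/def2-SVP in the gas phase that comes to 33.9 kcal/mol.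

The count also has a second starting point, with a barrier in electronic energy above the minimum at the reactant end of the path at ωB97M-V/def2-TZVP//B3LYP-D3(BJ)/def2-SVP in the gas phase that comes to 36.5 kcal/mol.

Beyond the saddle point lies the end of the step. The path closes on a reaction energy of 3.1 kcal/mol in electronic energy between the minima at the two ends of the path at ωB97M-V/def2-TZVP//B3LYP-D3(BJ)/def2-SVP in the gas phase. Another level gives a reaction energy of -0.1 kcal/mol in electronic energy between the minima at the two ends of the path at B3LYP-D3(BJ)/def2-SVP in the gas phase. The step also has a reaction energy of 7.8 kcal/mol in electronic energy between the separate, relaxed molecules of the two sides at ωB97M-V/def2-TZVP//B3LYP-D3(BJ)/def2-SVP in the gas phase. The blind forecast of -8.0 kcal/mol for the reaction energy in electronic energy between the separate, relaxed molecules of the two sides at ωB97M-V/def2-TZVP//B3LYP-D3(BJ)/def2-SVP in the gas phase lies 15.8 kcal/mol under the calculated value.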